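What becomes of this allylic amine oxide when it rearranges, and how do I read the step from its structures?

Start with the groups on the reacting atoms, read from the reaction as drawn: `C[N+:2](C)([O-:4])[CH2:1]/[CH:3]=[CH:8]/c1ccoc1>>C[N:2](C)[O:4][C@H:8](c1ccoc1)[CH:3]=[CH2:1]`. As drawn, from left to right, this step is a [2,3]-Meisenheimer rearrangement of an allylic amine oxide.

In the reactant, an amine oxide, N2 bears a positive formal charge and O4 a negative one, and two methyl groups sit on N2 beside the methylene carbon C1. C1 is joined to C3, and C3 is joined by a double bond to C8, the alkene carbon that carries a furan ring. That ring is attached through a carbon that stands apart from the ring oxygen. The five atoms O4, N2, C1, C3 and C8 make up a chain in the reactant, and its two ends, O4 and C8, are the atoms joined in the product. The product is a neutral hydroxylamine derivative with no formal charge on any atom. On the product side C8-O4 is a new bond, and C1-N2 is gone. C3-C1 rises to a double bond, with C1 as a methylene end, and C8-C3 drops to a single bond. C8 now carries four different groups, a hydrogen, O4, the furan ring and C3, and it is drawn as a stereocentre of one configuration.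

Both reaction energies are differences between the reactant and the product, each at its lowest located minimum, product side less reactant side; energies, geometries and harmonic frequencies alike come from B3LYP-D3(BJ)/def2-SVP, gas phase; in this class one molecule becomes another. For this step the calculation gives a reaction energy of -10.3 kcal/mol in electronic energy and of -11.3 kcal/mol with zero-point energy: its correction is -1.0 kcal/mol. With the count of molecules unchanged no vibration is won from free motion or lost to it; each vibration holds zero-point energy even at absolute zero, and the correction comes from how stiff the vibrations are on either side. Class aside, over 17,607 computed steps in which one molecule becomes another, none larger than 26 non-hydrogen atoms, the correction has a median of 0.0 kcal/mol, and four in five lie between -0.9 kcal/mol and +1.9 kcal/mol; so the rule by the count of molecules reads, for a step of no known class: its electronic reaction energy unchanged, with 1.9 kcal/mol as the margin. The 91 steps counted for this class have their median correction at -0.6 kcal/mol, and four in five of the corrections lie between -1.0 kcal/mol and -0.1 kcal/mol; this step lies at the lower end of that range. The reaction energy with zero-point energy of a further step of this class is estimated as its electronic reaction energy less 0.6 kcal/mol, the margin being 0.5 kcal/mol (how far that range reaches from its median: at least four in five of the counted steps stay within that margin); what the margin covers is the correction's spread, not the error of a reaction energy; this class's margin exceeds half of its median correction (0.5 kcal/mol against 0.6 kcal/mol): four in five counted steps are corrected the same way, by anything from -1.0 kcal/mol to -0.1 kcal/mol, so the class's rule gives the sign rather than the amount. Worked on this step, the rule by the count of molecules keeps -10.3 kcal/mol; the calculation has -11.3 kcal/mol; the two lie 1.0 kcal/mol apart, inside the count's margin of 1.9 kcal/mol. The class's rule, worked likewise: -10.3 kcal/mol less 0.6 kcal/mol gives -10.9 kcal/mol, and that lies 0.4 kcal/mol from the computed -11.3 kcal/mol, inside the class's margin of 0.5 kcal/mol; on this step the class's rule is the closer of the two.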